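Nitrone plus terminal alkyne, notes for later. Look at the drawing first. In `CC(C)(C)[N+:9](=[CH2:4])[O-:5]` N9 carries a tert-butyl group, C4 is a bare methylene end, and O5 is the other reacting end; C4 and O5 are both bonded to N9. In `c1coc([C:8]#[CH:3])n1` C8 carries the oxazole ring, and C3 is the terminal carbon with its single hydrogen. So the four reacting atoms are C4 and O5 on one molecule, C3 and C8 on the other.

Two orientations are open, and I name each by where the substituted carbon C8 ends up. The substituted carbon at oxygen path is drawn as `CC(C)(C)[N+:9](=[CH2:4])[O-:5].c1coc([C:8]#[CH:3])n1>>CC(C)(C)[N:9]1[CH2:4][CH:3]=[C:8](c2ncco2)[O:5]1`. Here C4-C3 forms and O5-C8 forms, leaving the oxazole ring on the ring carbon bonded to O5. The substituted carbon at carbon path is drawn as `CC(C)(C)[N+:9](=[CH2:4])[O-:5].c1coc([C:8]#[CH:3])n1>>CC(C)(C)[N:9]1[CH2:4][C:8](c2ncco2)=[CH:3][O:5]1`. Here C4-C8 forms and O5-C3 forms, leaving the oxazole ring on the ring carbon bonded to C4. Either way two bonds form, C4-N9 drops to a single bond, C3-C8 drops from a triple to a double bond, and the product holds a ring of five atoms: N9, C4, the two alkyne carbons and O5.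

What would a blind forecast say from the drawing alone? The forecaster reasoned, mistakenly, that joining C8 to C4 would force the oxazole ring close to the tert-butyl group; that group sits on the central N9, not at the C4 end, and is the same number of bonds from the oxazole in either orientation. On that mistaken premise, it reasoned that placing C8 on O5 would keep the ring away from that end. The forecaster argued that the oxazole would pull electron density out of the alkyne and that C3 would become the more electrophilic site. It thought that C4 would then bond to C3, which probably misreads the polarity, since the nucleophilic end of a nitrone is the oxygen. From those premises, the forecaster judged that both effects would act together and that the gap would be clear. The forecaster expected that the substituted carbon at oxygen path would have the lower barrier.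

Energies are given in electronic energy at ωB97M-V/def2-TZVP//B3LYP-D3(BJ)/def2-SVP in the gas phase and a barrier is counted from the separated molecules, unless something else is named. On the barriers, the blind forecast that the substituted carbon at oxygen path would have the lower barrier does not hold: the barrier in electronic energy above the separated molecules at ωB97M-V/def2-TZVP//B3LYP-D3(BJ)/def2-SVP in the gas phase on the substituted carbon at carbon path, 7.4 kcal/mol, is lower than that on the substituted carbon at oxygen path, 11.1 kcal/mol. The blind forecast of 3.0 kcal/mol for the gap by which the substituted carbon at oxygen path would lie below the other, both barriers taken in electronic energy above the separated molecules at ωB97M-V/def2-TZVP//B3LYP-D3(BJ)/def2-SVP in the gas phase, came out 6.7 kcal/mol too large.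

With those barriers in hand, back to the geometries. The optimised structures put the new bonds at C4-C3 at 2.06 Å and O5-C8 at 2.33 Å at the transition state of the substituted carbon at oxygen path. The other saddle point has C4-C8 at 2.20 Å and O5-C3 at 2.06 Å at the transition state of the substituted carbon at carbon path. Back at the fork, the barrier in electronic energy above the separated molecules at ωB97M-V/def2-TZVP//B3LYP-D3(BJ)/def2-SVP in the gas phase of the substituted carbon at oxygen path lies 3.7 kcal/mol above that of the substituted carbon at carbon path. The substituted carbon at carbon path is favoured over the substituted carbon at oxygen path, of the paths computed.

What sets the two saddle points apart? The bond orders are of Wiberg's kind, in the IAO basis and the charges are IAO charges, at B3LYP-D3(BJ)/def2-SVP. Bond progress: at the transition state of the substituted carbon at oxygen path, O5-C8 is less advanced than C4-C3. At the transition state of the substituted carbon at carbon path, C4-C8 and O5-C3 are about equally far along. The transition state is early in both paths.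

On the nitrone side, the two paths are about the same in the charge on C4 and the charge on O5, all at the transition state. The alkyne carbons are the atoms to read next. Their charges come to -0.20 e on C3 at the transition state of the substituted carbon at oxygen path and -0.02 e on C8. The other saddle point carries -0.11 e on C3 at the transition state of the substituted carbon at carbon path and -0.13 e on C8.

Moving on to the two products, the reaction energy in electronic energy between the separate, relaxed molecules of the two sides at ωB97M-V/def2-TZVP//B3LYP-D3(BJ)/def2-SVP in the gas phase on the substituted carbon at oxygen path, -52.3 kcal/mol, is higher than that on the substituted carbon at carbon path, -56.4 kcal/mol. One last pair of barriers for these notes: the barrier in electronic energy above the separated molecules at B3LYP-D3(BJ)/def2-SVP in the gas phase on the substituted carbon at oxygen path, 4.7 kcal/mol, is higher than that on the substituted carbon at carbon path, 2.8 kcal/mol.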